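`c1ccc([C:9]#[N+:6][CH2-:1])cc1.C[C:4](C(F)(F)F)=[O:8]`

What does the step below join, at which labelled atoms, and what stands on each of them? A phenyl ring sits on C9, and a methyl group and a trifluoromethyl group sit on C4, in the reaction as drawn: `c1ccc([C:9]#[N+:6][CH2-:1])cc1.C[C:4](C(F)(F)F)=[O:8]>>C[C@:4]1(C(F)(F)F)[C:9](c2ccccc2)=[N:6][CH2:1][O:8]1`. The step drawn here, read from left to right, is a 1,3-dipolar cycloaddition of a nitrile ylide to a carbonyl group.

The left side holds two molecules. One is `[CH2-:1][N+:6]#[C:9]c1ccccc1`, a chain of the three atoms C9, N6 and C1, with the phenyl ring at its carbon end C9. As drawn, C9 is joined to N6 by a triple bond, N6 bears a formal positive charge, and C1 is a methylene end with a formal negative charge. The other is `C[C:4](=[O:8])C(F)(F)F`, a ketone: C4 is its carbonyl carbon and O8 its oxygen, and a double bond joins them.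

The right side holds one molecule, `C[C@@:4]1(C(F)(F)F)[O:8][CH2:1][N:6]=[C:9]1c1ccccc1`, and it carries no formal charges. Two bonds form. The new bond C9-C4 joins the phenyl-bearing carbon to the carbonyl carbon, and the new bond C1-O8 joins the methylene carbon to the carbonyl oxygen. C4-O8 drops to a single bond. The atoms C4, C9, N6, C1 and O8 make up a five-membered ring, in which the link from C9 to N6 is drawn as a double bond. C4 has four different neighbours on this side, the methyl group, the trifluoromethyl group, C9 and O8, and it is drawn as a stereocentre with one configuration.

By reaction energy is meant the difference between the separate, relaxed molecules of the two sides; all energies are electronic energies in the gas phase; both levels are run on one set of geometries, from B3LYP-D3(BJ)/def2-SVP. This step's reaction energy is -59.3 kcal/mol at B3LYP-D3(BJ)/def2-SVP and -63.9 kcal/mol at ωB97M-V/def2-TZVP; the shift is -4.6 kcal/mol. Over 51 counted steps of this class, the shift has its median at -6.0 kcal/mol; -6.5 kcal/mol to -5.2 kcal/mol holds eight of ten; this step is among those counted and lies over that span. On a further step of the class, the class's rule gives its reaction energy at ωB97M-V/def2-TZVP as the one at B3LYP-D3(BJ)/def2-SVP less 6.0 kcal/mol; the margin is 0.8 kcal/mol (how far the span above reaches from its median); it is the shift's spread that the margin measures: how near either level comes to the true value is another matter. For this step the rule yields -59.3 kcal/mol less 6.0 kcal/mol, that is -65.3 kcal/mol, against -63.9 kcal/mol at ωB97M-V/def2-TZVP; 1.4 kcal/mol apart, outside the margin.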